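Let us begin with what you can read straight off the drawing: `C1C[C:4](=[O+:5][O-:8])C1.C1CC(C[SH:7])C1>>C1CC(C[S:7][C:4]2([O:5][OH:8])CCC2)C1`. Take the left-hand molecule, `C1C[C:4](=[O+:5][O-:8])C1`. C4 is a ring carbon with two ring carbons next to it, and it is double-bonded to O5. O5 bears the formal positive charge and is bonded to O8, which bears the formal negative charge. Neither oxygen carries a hydrogen on this side of the arrow. Now take the right-hand molecule, `C1CC(C[SH:7])C1`. S7 carries H7 on one side and a methylene group on the other, and that methylene group stands on a ring carbon. Each of the two molecules holds a four-membered carbon ring.

Now look across the arrow at `C1CC(C[S:7][C:4]2([O:5][OH:8])CCC2)C1`. C4 keeps its two ring neighbours and carries both S7 and O5, S7 keeps its methylene group, and the former H7 sits on O8. The bond between the two oxygens stays in place, drawn single on both sides. As drawn, from left to right, this step is an addition of the S-H bond of a single thiol molecule across a carbonyl oxide, computed in the gas phase.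

So which bonds have to change? You can count them on the drawing: C4-S7 forms, O8-H7 forms, S7-H7 breaks, and C4-O5 drops to a single bond.

You will want two conventions in hand as we walk along the path. What follows is electronic energy at B3LYP-D3(BJ)/def2-SVP in the gas phase, with each barrier counted from the complex of the two partners, wherever nothing else is named. Also, by bond order is meant the Wiberg bond order in the IAO basis, by charge the IAO charge.

Put your eye on C4-S7, O8-H7 and S7-H7. In the calculation, at 25% of the stretch of the path in which the bonds change, the electronic energy at B3LYP-D3(BJ)/def2-SVP in the gas phase is 1.2 kcal/mol above the complex of the two partners, with C4-S7 at 2.64 Å (bond order 0.23), O8-H7 at 1.67 Å (0.17), S7-H7 at 1.43 Å (0.80).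

Where does the transition state lie? The transition state comes at 27% of the stretch of the path in which the bonds change. And how high does it stand? The saddle point comes out with a barrier of 1.1 kcal/mol in electronic energy above the complex of the two partners at B3LYP-D3(BJ)/def2-SVP in the gas phase. Beside it stands a barrier of 3.2 kcal/mol in electronic energy above the complex of the two partners at ωB97M-V/def2-TZVP//B3LYP-D3(BJ)/def2-SVP in the gas phase.

Is that transition state early or late? Early or late is judged here by the bond orders: on average the three forming and breaking bonds have come 18% of their way at the transition state (early under 40%, late over 60%), which makes it early; the place on the way, in per cent of the stretch, is a second measure.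

Do O8-H7 and S7-H7 change together or one after the other? Along the path O8-H7 and S7-H7 change together. For the same two bonds, O8-H7 and S7-H7 are about equally far along at the transition state.

And where along the stretch does each of the three bonds reach its midpoint? C4-S7 is half changed at 43% of the stretch of the path in which the bonds change, O8-H7 is half changed at 41% of that stretch, and S7-H7 is half changed at 41% of that stretch. The path has a single stage.

Now stay with H7 and its two neighbours, S7 and O8, and keep C4-S7 in view. On the computed path, at 49% of the stretch of the path in which the bonds change, the electronic energy at B3LYP-D3(BJ)/def2-SVP in the gas phase is 9.7 kcal/mol below the complex of the two partners, with C4-S7 at 2.48 Å (bond order 0.59), O8-H7 at 1.03 Å (0.66), S7-H7 at 1.92 Å (0.24). The path goes on beyond the point at 49% of that stretch: the energy there is still 25.4 kcal/mol above the minimum at the product end of the path. The calculation finds a -35.1 kcal/mol reaction energy in electronic energy between the minima at the two ends of the path at B3LYP-D3(BJ)/def2-SVP in the gas phase.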